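Question: which bonds change when these two molecules combine, and what does each atom of those bonds bear in the product?

The ring of atoms in which the bonds change, at the saddle point of `COC(=O)C[N+:3](=[CH2:8])[O-:2].c1coc([C:7]#[N:9])n1>>COC(=O)C[N:3]1[CH2:8][N:9]=[C:7](c2ncco2)[O:2]1`, has five members, in the order O2, N3, C8, N9, C7. As drawn, from left to right, this step is a 1,3-dipolar cycloaddition of a nitrone to a nitrile.

The nitrone, `[CH2:8]=[N+:3]([O-:2])CC(=O)OC`, carries three of these atoms. C8 is a methylene end, bearing two hydrogens and joined to N3 by a double bond. N3 bears a formal positive charge and, beyond C8 and O2, a methylene carbon that carries the methyl ester group. O2 bears a formal negative charge and is joined to N3 alone. The nitrile, `[N:9]#[C:7]c1ncco1`, carries the other two. C7 and N9 make up its cyano group, joined by a triple bond. N9 is the terminal atom and bears nothing further, and C7 stands on the oxazole ring, at the ring carbon between the ring oxygen and the ring nitrogen.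

Two bonds form, each between the two molecules: C8-N9 joins the methylene end to the cyano nitrogen, and O2-C7 joins the oxygen to the cyano carbon. In the same step C8-N3 drops to a single bond and N9-C7 drops to a double bond. N3-O2 is drawn as a single bond on both sides.

The product, `COC(=O)C[N:3]1[CH2:8][N:9]=[C:7](c2ncco2)[O:2]1`, holds a new ring of five atoms, and its formal charges are gone. C8 is now a ring methylene between N3 and N9, and C7 bears O2, N9 and the oxazole ring.

In this class two molecules meet at the saddle point; level, geometries and harmonic frequencies: B3LYP-D3(BJ)/def2-SVP, gas phase; both barriers count from the separated molecules. Added here is the change in zero-point energy, the energy that a molecule's vibrations keep even at absolute zero. The barrier goes from 4.5 kcal/mol in electronic energy to 6.1 kcal/mol with zero-point energy: by +1.6 kcal/mol. 49 reactions of the class are counted: their median correction is +1.5 kcal/mol, and four of five run from +1.1 kcal/mol to +1.7 kcal/mol. Among these reactions a correction of +1.5 kcal/mol brought the electronic barrier to the one with zero-point energy, within a margin of 0.4 kcal/mol, in at least four cases in five. Here: 4.5 kcal/mol plus 1.5 kcal/mol makes 6.0 kcal/mol, against 6.1 kcal/mol computed: 0.1 kcal/mol apart, inside the margin.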